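I start where the forecaster started, with the drawn structures and nothing else. The reactant is `C=COC/C=C/Oc1ccccc1`, and with labels on the reacting atoms it reads `c1ccc(O/[CH:8]=[CH:7]/[CH2:6][O:5][CH:9]=[CH2:2])cc1`. The product is `c1ccc(O[C@@H:8]([CH2:2][CH:9]=[O:5])[CH:7]=[CH2:6])cc1`. I walk round the chain. C2 is doubly bonded to C9. C9 is joined to O5. O5 is joined to C6, C6 to C7, and C7 is doubly bonded to C8. C8 carries the phenoxy group. In the product C2 is bonded to C8, and O5 is no longer bonded to C6. So C2-C8 forms and O5-C6 breaks. The drawn double bonds move along. C9-O5 rises to a double bond, and so does C6-C7. C2-C9 drops to a single bond, and so does C7-C8. The reacting atoms close a ring of six at the transition state, and the path in question has the boat shape.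

The forecaster thought of a rearrangement that would pass through this ring with no intermediate. It reasoned that the boat would cost extra over the chair, so that the barrier should lie above what it assumed for a chair. Then it looked at C8. The forecaster argued that the oxygen on C8 could support positive charge on the allyl fragment. It expected the breaking bond to be stretched somewhat further for that reason, and it expected the forming bond to stay long. The forecaster pictured the phenyl ring as remote from the reacting atoms, and it thought that the ring would push the barrier up slightly again. The forecaster judged that both bonds would be partly changed at the saddle point, so the transition state should be central. From this it guessed a barrier and a length for each of the two bonds.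

Now I go through what the calculation has, one item at a time. Geometry comes before energy. I take the forming bond. The optimised saddle point shows a C2-C8 distance of 2.49 Å at the transition state. For scale, the finished bond has a C2-C8 distance of 1.54 Å at the product end of the path. The blind forecast of 2.25 Å for C2-C8 at the transition state is 0.24 Å shorter than the calculated value.

I move to the breaking bond. It starts with an O5-C6 distance of 1.43 Å at the reactant end of the path. At the top of the path I find an O5-C6 distance of 2.06 Å at the transition state. On this length, the forecast of 1.95 Å for O5-C6 is 0.11 Å shorter than the calculated value and counts as a hit.

What moves at the saddle point? The structure has a single imaginary frequency of 362i cm-1. Within that mode, O5-C6 makes up 60% of the stretching of the two forming and breaking bonds in the imaginary mode, and C2-C8 makes up 40% of the stretching of the two forming and breaking bonds in the imaginary mode.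

Lengths are one measure. Bond orders are another, and I need a definition for them: by bond order is meant the Wiberg bond order in the IAO basis, by charge the IAO charge, at B3LYP-D3(BJ)/def2-SVP. The two bonds that make and break the ring carry a C2-C8 bond order of 0.26 at the transition state and an O5-C6 bond order of 0.32. I turn these into distance travelled. C2-C8 has covered 27% of the way to its product bond order. O5-C6 has covered 66% of the way to its product bond order. The four bonds that only shift their order come next. On the vinyl ether side I read a C2-C9 bond order of 1.50 and a C9-O5 bond order of 1.45. On the allyl side I read a C6-C7 bond order of 1.50 and a C7-C8 bond order of 1.41.

How do the two main bonds stand as a pair? On average the two forming and breaking bonds stand at 46% of their change in bond order. As to where the saddle point sits along the path, the blind forecast that the transition state would be central holds: this is a central transition state.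

The energy is left. I fix the convention: energies are given in free energy (harmonic, 1 atm) at ωB97X-D/def2-SVP//B3LYP-D3(BJ)/def2-SVP in the gas phase, unless something else is named, and a barrier is counted from the reactant at its lowest located minimum. I look at the far end of the path, where the rearrangement comes with a -17.1 kcal/mol reaction energy in free energy (harmonic, 1 atm) between the separate, relaxed molecules of the two sides at ωB97X-D/def2-SVP//B3LYP-D3(BJ)/def2-SVP in the gas phase. Then the climb itself. The boat path has a 36.6 kcal/mol barrier in free energy (harmonic, 1 atm) above the reactant at its lowest located minimum at ωB97X-D/def2-SVP//B3LYP-D3(BJ)/def2-SVP in the gas phase. The blind forecast of 36.0 kcal/mol for the barrier in free energy (harmonic, 1 atm) above the reactant at its lowest located minimum at ωB97X-D/def2-SVP//B3LYP-D3(BJ)/def2-SVP in the gas phase lies 0.6 kcal/mol under the calculated value and counts as a hit.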